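`C[Si](C)(C)Oc1cnc[c:3]([N:1]=[N+:4]=[N-:6])[n:2]1`

Notes to self, starting from the drawing. C3 carries the azide chain N1, N4, N6, and its ring neighbour N2 is a bare ring nitrogen with a lone pair. The other neighbour of N2 is the carbon that carries the trimethylsilyloxy group through oxygen. The ring is six-membered and holds a second nitrogen.

The step as drawn: `C[Si](C)(C)Oc1cnc[c:3]([N:1]=[N+:4]=[N-:6])[n:2]1>>C[Si](C)(C)Oc1cnc[c:3]2[n:1][n:4][n:6][n:2]12`. The new bond is N2-N6, which forms as the end of the chain closes onto the ring.

As drawn, from left to right, this step is an azide-tetrazole ring closure.

The forecaster pictured N2 giving its lone pair to the terminal N6. The forecaster reasoned that the silyloxy group should make that lone pair more available and that the second ring nitrogen should make it less so. It reasoned that bending the azide and partly localizing the ring pi system would cost some energy. The forecaster expected the barrier to come from the balance of these effects.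

For the energy of the closure, the new sigma bond and a second ring were expected to favour the fused product. The loss of the azide's own stability and the disruption of the first ring should work against it. The forecaster thought the donor group would push the balance further toward the closed form, so the step should run downhill.

How high is the climb? What follows is electronic energy at ωB97M-V/def2-TZVP on geometries from B3LYP-D3(BJ)/def2-SVP in the gas phase, with each barrier counted from the minimum at the reactant end of the path, wherever nothing else is named.

The calculation assigns this closure a barrier of 24.1 kcal/mol at ωB97M-V/def2-TZVP//B3LYP-D3(BJ)/def2-SVP in the gas phase, in electronic energy, above the minimum at the reactant end of the path. The blind forecast of 20.0 kcal/mol for the barrier in electronic energy above the minimum at the reactant end of the path at ωB97M-V/def2-TZVP//B3LYP-D3(BJ)/def2-SVP in the gas phase was 4.1 kcal/mol too low.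

Now the same saddle point in other kinds of energy. Next on the ladder comes a barrier of 23.6 kcal/mol at ωB97M-V/def2-TZVP//B3LYP-D3(BJ)/def2-SVP in the gas phase, in electronic energy with zero-point energy, above the minimum at the reactant end of the path. The following rung is a barrier of 23.0 kcal/mol at ωB97M-V/def2-TZVP//B3LYP-D3(BJ)/def2-SVP in the gas phase, in enthalpy, above the minimum at the reactant end of the path. The barrier, counted from the minimum at the reactant end of the path, falls by 1.1 kcal/mol when enthalpy takes the place of electronic energy at B3LYP-D3(BJ)/def2-SVP in the gas phase.

The free energy of activation is the difference in free energy between the saddle point and the minimum it starts from, the quantity that goes into a rate constant. The first entry of that kind is a barrier of 24.7 kcal/mol at ωB97M-V/def2-TZVP//B3LYP-D3(BJ)/def2-SVP in the gas phase, in free energy (harmonic, 1 atm), above the minimum at the reactant end of the path. The barrier, counted from the minimum at the reactant end of the path, moves by 0.6 kcal/mol when free energy (harmonic, 1 atm) takes the place of electronic energy at B3LYP-D3(BJ)/def2-SVP in the gas phase: the two values count as about the same. Changing the treatment of the low modes gives a barrier of 24.3 kcal/mol at ωB97M-V/def2-TZVP//B3LYP-D3(BJ)/def2-SVP in the gas phase, in free energy (low modes after Grimme, 1 atm), above the minimum at the reactant end of the path. Changing the standard state gives a barrier of 24.7 kcal/mol at ωB97M-V/def2-TZVP//B3LYP-D3(BJ)/def2-SVP in the gas phase, in free energy (harmonic, 1 M), above the minimum at the reactant end of the path. The same change on the Grimme line gives a barrier of 24.3 kcal/mol at ωB97M-V/def2-TZVP//B3LYP-D3(BJ)/def2-SVP in the gas phase, in free energy (low modes after Grimme, 1 M), above the minimum at the reactant end of the path.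

Then where the step leads. The closure has an 8.2 kcal/mol reaction energy at B3LYP-D3(BJ)/def2-SVP in the gas phase, in electronic energy, between the minima at the two ends of the path. It also has a 3.5 kcal/mol reaction energy at ωB97M-V/def2-TZVP//B3LYP-D3(BJ)/def2-SVP in the gas phase, in electronic energy, between the minima at the two ends of the path. The blind forecast of -6.0 kcal/mol for the reaction energy in electronic energy between the minima at the two ends of the path at ωB97M-V/def2-TZVP//B3LYP-D3(BJ)/def2-SVP in the gas phase was 9.5 kcal/mol too low.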